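Bonds to make in `FC(F)(F)[C:3](C(F)(F)F)=[O+:7][O-:1].COC(C[OH:4])OC>>COC(C[O:4][C:3](C(F)(F)F)(C(F)(F)F)[O:7][OH:1])OC`: C3-O4 and O1-H4. Bond to break: O4-H4. The step drawn here, read from left to right, is an addition of the O-H bond of a single water or alcohol molecule across a carbonyl oxide, computed in the gas phase.

Reading the drawing, atom by atom. The carbonyl oxide is `FC(F)(F)[C:3](C(F)(F)F)=[O+:7][O-:1]`. C3 carries two trifluoromethyl groups and a double bond to O7. O7 has the formal plus charge and a single bond to O1, and O1 has the formal minus charge. The alcohol is `COC(C[OH:4])OC`. O4 is its hydroxyl oxygen, with H4 on it. O4 sits on a methylene carbon, and the neighbouring carbon bears two methoxy groups.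

The product is `COC(C[O:4][C:3](C(F)(F)F)(C(F)(F)F)[O:7][OH:1])OC`. C3 now has four single bonds: one to O4, one to O7 and one to each trifluoromethyl group. H4 has gone from O4 to O1, and O7 and O1 are still joined to each other. So C3-O7 drops to a single bond, and the formal charges are gone from the drawing. The product holds every atom of both reactants: one molecule from two, with nothing left over. The methoxy groups and the trifluoromethyl groups keep their places throughout.

Conventions for these notes: what follows is electronic energy at B3LYP-D3(BJ)/def2-SVP in the gas phase, with each barrier counted from the complex of the two partners, wherever nothing else is named. Also, the bond orders are of Wiberg's kind, in the IAO basis and the charges are IAO charges.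

Now onto the path. Watch C3 against O4, and H4 between O4 and O1. 2% into the stretch of the path in which the bonds change, the electronic energy at B3LYP-D3(BJ)/def2-SVP in the gas phase stands at 1.0 kcal/mol above the complex of the two partners; C3-O4 is 2.33 Å long (bond order 0.11), O1-H4 is 2.01 Å long (0.06), O4-H4 is 0.98 Å long (0.80).

Where does the transition state lie? The transition state comes at 45% of the stretch of the path in which the bonds change.

How high is it? The calculation has a barrier that comes to 3.2 kcal/mol in electronic energy above the complex of the two partners at B3LYP-D3(BJ)/def2-SVP in the gas phase. Beside it stands a barrier that comes to 3.3 kcal/mol in electronic energy above the complex of the two partners at ωB97M-V/def2-TZVP//B3LYP-D3(BJ)/def2-SVP in the gas phase.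

How far have the bond changes come at that point? Judged by how far the bond changes have come at the transition state, 27% on average (under 40% early, over 60% late), the transition state is early; the per cent of the stretch says where it lies on the way, which is another measure. Along the path the bonds change in one stage.

At the next point, which of O4 and O1 holds the former H4, and how far does C3 stand from O4? 74% into the stretch of the path in which the bonds change, the electronic energy at B3LYP-D3(BJ)/def2-SVP in the gas phase stands at 13.4 kcal/mol below the complex of the two partners; C3-O4 is 1.75 Å long (bond order 0.73), O1-H4 is 1.01 Å long (0.70), O4-H4 is 1.55 Å long (0.17). At 74% of that stretch the path is not yet at its end: the energy there lies 38.9 kcal/mol above the minimum at the product end of the path. The step comes with a -52.3 kcal/mol reaction energy in electronic energy between the minima at the two ends of the path at B3LYP-D3(BJ)/def2-SVP in the gas phase.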